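Among the bonds of the reaction `C[N+:3](C)([CH2-:4])[CH2:2][CH2:5]C#N>>C[N:3](C)[CH3:4].N#C[CH:5]=[CH2:2]`, H5-C4 forms, H5-C5 breaks and C2-N3 breaks. As drawn, from left to right, this step is an alpha',beta elimination of a free ammonium ylide over five centres, the ylide carbon taking the beta hydrogen, giving an alkene and a tertiary amine. The reactant `[CH2-:4][N+:3](C)(C)[CH2:2][CH2:5]C#N` is a neutral molecule with two formal charges: N3 is positive, and C4, a methylene carbon bonded to N3, is negative. N3 also carries two methyl groups and C2, which gives it four carbon neighbours. C2 is a methylene carbon joined to C5, and C5 carries the cyano group, H5 and one further hydrogen. H5 passes from C5 to C4, and C4 becomes the third methyl group on N3 in the amine `C[N:3](C)[CH3:4]`. C2-N3 breaks, and N3 is left uncharged. C5-C2 rises to a double bond in `[CH2:2]=[CH:5]C#N`, where C2 is the methylene end. A barrier is counted from the reactant at its lowest located minimum; all barriers rest on electronic energies from B3LYP-D3(BJ)/def2-SVP; the structures are the gas-phase ones throughout, and a solvent model is laid on them in single-point calculations. This step's barrier stands at 2.9 kcal/mol in the gas phase and at 6.1 kcal/mol in a conductor-like polarizable continuum model of toluene, a shift of +3.2 kcal/mol with the change of medium. Taking the 35 counted steps of the class together, eight of ten shifts lie from +2.4 kcal/mol to +4.3 kcal/mol, around a median of +3.4 kcal/mol; this step is one of the counted; it lies within that span. Should a further step of the class come up, to get the barrier in the conductor-like model of toluene, add 3.4 kcal/mol to the one in the gas phase; the margin that goes with the estimate is 1.0 kcal/mol (so far does the span reach from its median); what the margin covers is the shift's spread among the counted steps, not a model's error. For the step at hand, 2.9 kcal/mol plus 3.4 kcal/mol gives 6.3 kcal/mol, while the conductor-like model of toluene gives 6.1 kcal/mol, a distance of 0.2 kcal/mol, inside the margin; the barrier in the gas phase, left as it is, lies 3.2 kcal/mol from the value computed in the conductor-like model of toluene.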